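Which bonds have to be made and broken in `N#C/[C:1](=[CH:2]/[CH:5]=[CH2:7])[CH:9]=[CH2:4]>>N#C[C:1]1=[CH:9][CH2:4][CH2:7][CH:5]=[CH:2]1`, and how high is the barrier of this step?

One bond has to be made, C7-C4. Five other bonds keep their atoms and change order: C7-C5, C2-C1 and C9-C4 each drop to a single bond, while C5-C2 and C1-C9 each rise to a double bond. As drawn, from left to right, this step is a 6 pi electrocyclic ring closure.

Let us read the reactant along its chain. It is an open chain of six carbons, running C7, C5, C2, C1, C9, C4, with three double bonds as drawn: one between C7 and C5, one between C2 and C1, and one between C9 and C4. Two single bonds, C5-C2 and C1-C9, stand between them, and the double and single bonds alternate along the whole chain. The two chain ends, C7 and C4, are methylene ends, each bearing two hydrogens. C5, C2 and C9 each bear one hydrogen. C1 bears no hydrogen; it carries the cyano group, the one substituent on the chain, and the triple bond of that group is the same on both sides of the reaction. As drawn, the double bond between C2 and C1 has C5 and C9 on the same side, with the cyano group across from C5. Reactant and product are neutral isomers: no atom enters or leaves.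

The product is a six-membered carbon ring, closed by the new C7-C4 bond. C7 and C4 are now ring carbons bearing two hydrogens each, and the cyano group on C1 now stands on a ring double bond.

Gas phase, electronic energies, barriers from the reactant at its lowest located minimum; the geometries come from B3LYP-D3(BJ)/def2-SVP. 28.0 kcal/mol at B3LYP-D3(BJ)/def2-SVP, 28.6 kcal/mol at B3LYP-D3(BJ)/def2-TZVP: this step's barrier moves by +0.6 kcal/mol between the two. For that change the class's median is +0.6 kcal/mol over 171 steps computed alike; eight of ten lie between +0.1 kcal/mol and +1.0 kcal/mol; this step lies inside that span. What to allow for on a next step of this class computed alike: 0.5 kcal/mol around the barrier at B3LYP-D3(BJ)/def2-SVP with the class's median added, as in eight of ten or more of these steps. Tried on this step: 28.6 kcal/mol expected, 28.6 kcal/mol found at B3LYP-D3(BJ)/def2-TZVP: off by 0.0 kcal/mol, inside the allowance.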